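I start from the drawn step: `CCCc1ccc(/[N:1]=[C:8](\C)[N:7]=[N+:4]=[N-:5])cc1>>CCCc1ccc(-[n:1]2[c:8](C)[n:7][n:4][n:5]2)cc1`. One bond has to be made, N1-N5, and the list of bonds to break is empty. Bond orders are Wiberg bond orders in the IAO basis. With the product in its Kekulé form, three bonds stay in place and change their drawn order: C8-N7, N1-C8 and N7-N4. N4-N5 is then double on both sides and changes only in its computed order.

Now I read the atoms one by one. N1 carries the aryl ring, and that ring has a propyl group at its para position. In the reactant N1 is doubly bonded to C8. C8 holds the methyl group and also N7. N7 is the inner end of the azide chain. N4 is the central atom of that chain, with the formal positive charge. N5 is its terminal atom, with the formal negative charge. So the chain runs N1, C8, N7, N4, N5, and the new bond joins its two ends. The propyl group and the methyl group carry none of the changing bonds.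

The drawn product has a five-membered ring of four nitrogens and one carbon. There is one reactant and one product, so the whole change happens inside one molecule. I commit to this reading of the structures and move on.

The step drawn here, read from left to right, is an azide-tetrazole ring closure.

I have three things to settle: the number of stages, the place of the transition state, and the height of the climb. I take them in turn. How many stages does the path have? The path has a single stage.

For heights I need a convention. Barriers are counted from the minimum at the reactant end of the path; unless something else is named they are given in electronic energy, in the gas phase, at B3LYP-D3(BJ)/def2-SVP.

Where does the transition state lie? The transition state comes at 33% of the stretch of the path in which the bonds change. Judged by how far the bond changes have come, the transition state is early.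

I look at N1 and N5 there. 33% into the stretch of the path in which the bonds change, the electronic energy at B3LYP-D3(BJ)/def2-SVP in the gas phase stands at 13.9 kcal/mol above the minimum at the reactant end of the path; N1-N5 is 2.17 Å long (bond order 0.32).

How high is the climb, then? The climb comes to a barrier of 13.9 kcal/mol in electronic energy above the minimum at the reactant end of the path at B3LYP-D3(BJ)/def2-SVP in the gas phase. Beside it stands a barrier of 14.7 kcal/mol in electronic energy above the minimum at the reactant end of the path at ωB97M-V/def2-TZVP//B3LYP-D3(BJ)/def2-SVP in the gas phase.

I go on along the path and keep my eye on the new bond. Where does N1-N5 stand in its change? N1-N5 is half changed at 58% of the stretch of the path in which the bonds change.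

I look at N1 and N5 once more. 77% into the stretch of the path in which the bonds change, the electronic energy at B3LYP-D3(BJ)/def2-SVP in the gas phase stands at 4.2 kcal/mol above the minimum at the reactant end of the path; N1-N5 is 1.67 Å long (bond order 0.86). At 77% of that stretch the path is not yet at its end: the energy there lies 16.6 kcal/mol above the minimum at the product end of the path. The calculation gives a reaction energy in electronic energy between the minima at the two ends of the path at B3LYP-D3(BJ)/def2-SVP in the gas phase that comes to -12.4 kcal/mol.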